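Let us begin with the drawn structures, the whole step in one line: `c1cc(sc1)[C@H:4]1C(C(=O)C2CC2)=C(C)NC(N1)=O.[O:5][N:2]1C(=O)c2c(cccc2)C1=O>>O=C1NC(C)=C(C(C2CC2)=O)[C:4](N1)c1cccs1.[OH:5][N:2]1C(=O)c2c(cccc2)C1=O`. On the left stand the substrate and the phthalimide oxyl. The substrate has a six-membered ring holding two nitrogens. The ring alkene carries a cyclopropyl ketone at one end and a methyl group at the other. H4 sits on C4 of that ring, and C4 also carries a thiophene ring. In the phthalimide oxyl, O5 is bonded to N2 and has no hydrogen. On the right the former H4 is bonded to O5, so C4-H4 breaks and H4-O5 forms.

The drawing shows a hydrogen atom transfer to the phthalimide N-oxyl radical.

We take the forecast next. The forecaster had the drawings, the bonds that change, the method and what was asked, but no number. The forecaster reasoned that the C4-H4 bond should be unusually weak because the carbon radical would be stabilised in several ways. The forecaster pictured the ring nitrogen donating its lone pair into the radical centre. It reasoned that the thiophene ring and the ring alkene should delocalise the spin further. The forecaster judged the new oxygen-hydrogen bond comparatively strong, so the step should be clearly exothermic. It reasoned that polar charge transfer from the substrate to the oxyl should further stabilise the transition state. Against all this the forecaster expected a cost, since the ring would have to flatten as the radical develops. The forecaster concluded that the transition state should be somewhat early, with H4 slightly closer to C4 than to O5.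

One note before we write anything further on the board: gas-phase free energy (298 K, 1 atm, low modes treated after Grimme) is meant, counted from the partners' complex. OrbMol v2 (a neural network potential) supplied both energies and geometries. The potential approximates ωB97M-V/def2-TZVPD. A small network trained on like steps at the potential's target DFT level corrected the electronic energies.

How high does the step stand? The calculation assigns it a 14.3 kcal/mol barrier. The blind forecast of 9.5 kcal/mol for the barrier ended up 4.8 kcal/mol too low. Beside the barrier on the board we write an energy change of -6.8 kcal/mol, from one end of the path to the other, where the products remain together as one complex. Just one starting arrangement and conformer of the partners was followed.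

Let us turn to the geometry. The board for N2-O5 shows N2-O5 at 1.25 Å at the path's start, an N2-O5 distance of 1.31 Å in the transition structure and an N2-O5 distance of 1.36 Å at the product end of the path.

Now we take the two bonds to H4, one at a time. For C4-H4 we write a C4-H4 distance of 1.09 Å at the path's reactant end, and beside it a C4-H4 distance of 1.25 Å at the saddle point. The guess of 1.26 Å for C4-H4 proved 0.01 Å too long.

On the other side of the board stands an H4-O5 distance of 0.97 Å at the product end, next to an H4-O5 distance of 1.35 Å in the transition state. The guess of 1.29 Å for H4-O5 ended up 0.06 Å too short. The thermal terms stem from the potential without the correction.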